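When `CCC#[N+][N-]c1ccccc1` meets `C#CSC`, which alkyne carbon ends up on which end of the other molecule?

Let us begin with what the drawings give us, before any calculation. Here is the first partner with its labels: `CC[C:5]#[N+:9][N-:1]c1ccccc1`. An ethyl group sits on C5, a phenyl group sits on N1, and N9 stands between those two ends, carrying the formal positive charge while N1 carries the negative one. Here is the second partner: `CS[C:2]#[CH:7]`. A methylthio group sits on C2 of the triple bond, and C7 carries only a hydrogen. C2 is therefore the substituted carbon, and this is the atom to watch.

Each partner offers two ends, and there are two ways of joining them. In the substituted carbon at nitrogen path, `CC[C:5]#[N+:9][N-:1]c1ccccc1.CS[C:2]#[CH:7]>>CC[c:5]1[n:9][n:1](-c2ccccc2)[c:2](SC)[cH:7]1`, C5-C7 forms and N1-C2 forms. In the substituted carbon at carbon path, `CC[C:5]#[N+:9][N-:1]c1ccccc1.CS[C:2]#[CH:7]>>CC[c:5]1[n:9][n:1](-c2ccccc2)[cH:7][c:2]1SC`, the alkyne has swapped ends: C5-C2 forms and N1-C7 forms. Either way the product holds a five-membered ring of three carbons and two nitrogens. The two products differ in where the sulfur group lands. In `CCc1cc(SC)n(-c2ccccc2)n1` it stands beside the nitrogen that bears the phenyl group. In `CCc1nn(-c2ccccc2)cc1SC` it stands beside the carbon that bears the ethyl group.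

Now, what might one predict from the structures alone? The forecaster reasoned that the sulfur lone pair would donate into the triple bond and place the high electron density on C7. It reasoned that C7 should therefore bond to C5 and that C2 should end up on N1. The forecaster argued that a carbon-carbon bond forming ahead of the nitrogen-carbon bond would leave positive charge on the alkyne carbon not yet bonded, and that sulfur on that carbon should stabilize it better than a hydrogen would. The forecaster judged that the phenyl group next to the methylthio group would erode this preference and would not overturn it. The forecaster expected that the substituted carbon at nitrogen path would have the lower barrier.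

The level here is ωB97M-V/def2-TZVP//B3LYP-D3(BJ)/def2-SVP in the gas phase and the kind of energy electronic energy, save where another is named; a barrier is measured from the separated molecules. On the two barriers, the blind forecast that the substituted carbon at nitrogen path would have the lower barrier does not hold: the barrier in electronic energy above the separated molecules at ωB97M-V/def2-TZVP//B3LYP-D3(BJ)/def2-SVP in the gas phase on the substituted carbon at nitrogen path, 5.4 kcal/mol, and that on the substituted carbon at carbon path, 4.9 kcal/mol, are about the same.

Let us look next at the bonds themselves, and for this the bond orders are of Wiberg's kind, in the IAO basis, at B3LYP-D3(BJ)/def2-SVP. The transition state is early in both paths. Taking the sulfur-on-nitrogen orientation, the optimised structure has 2.25 Å for C5-C7 and 2.67 Å for N1-C2 at the transition state of the substituted carbon at nitrogen path. C5-C7 stands at 18% of its change in bond order, and N1-C2 stands at 10% of its change in bond order.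

Turning to the other orientation, the optimised structure has 2.38 Å for C5-C2 and 2.38 Å for N1-C7 at the transition state of the substituted carbon at carbon path. C5-C2 stands at 16% of its change in bond order, and N1-C7 stands at 16% of its change in bond order. C5-C2 and N1-C7 are about equally far along at the transition state of the substituted carbon at carbon path.

Returning to the two barriers, the barrier in electronic energy above the separated molecules at ωB97M-V/def2-TZVP//B3LYP-D3(BJ)/def2-SVP in the gas phase of the substituted carbon at carbon path and that of the substituted carbon at nitrogen path lie 0.5 kcal/mol apart, which counts as about the same. The substituted carbon at carbon path and the substituted carbon at nitrogen path lie too close to name a winner.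

Another pair of barriers belongs beside these: the barrier in electronic energy above the separated molecules at B3LYP-D3(BJ)/def2-SVP in the gas phase on the substituted carbon at nitrogen path, 1.2 kcal/mol, and that on the substituted carbon at carbon path, 1.7 kcal/mol, are about the same.

At the end of both paths stand the two products, and the reaction energy in electronic energy between the separate, relaxed molecules of the two sides at ωB97M-V/def2-TZVP//B3LYP-D3(BJ)/def2-SVP in the gas phase on the substituted carbon at nitrogen path, -107.1 kcal/mol, is higher than that on the substituted carbon at carbon path, -109.2 kcal/mol.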